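Bonds to make, by label, in `CO[CH:3]=[C:1]=O.COC(C)=[C:7]=[O:4]>>CO/C(C)=[C:7]1\[C@@H:3](OC)[C:1](=O)[O:4]1`: C3-C7 and C1-O4. On the other side of the ledger nothing is cut outright: C3-C1 drops to a single bond, and C7-O4 drops to a single bond.

The step drawn here, read from left to right, is a [2+2] cycloaddition of two ketenes to a 4-alkylidene beta-lactone (the diketene type).

Now the molecules, one at a time. The first partner is `CO[CH:3]=[C:1]=O`. C3 is the end carbon of this ketene, double-bonded to C1, and C1 is the central carbon, double-bonded in turn to an oxygen that carries no label. On C3 sit a methoxy group and one hydrogen. C1 has no substituent at all, just its two double bonds.

The second partner is `COC(C)=[C:7]=[O:4]`, also a ketene, but the labels fall on a different part of the unit. C7 is the central carbon here and O4 is its oxygen. The end carbon has no label and bears a methoxy group and a methyl group. Its double bond to C7 stands on both sides of the arrow.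

So the pairing, read off the labels: C3, the end carbon of one ketene, joins C7, the central carbon of the other. C1, the central carbon of the first ketene, joins O4, the oxygen of the second.

The product is `CO/C(C)=[C:7]1\[C@@H:3](OC)[C:1](=O)[O:4]1`. It holds a four-membered ring of three carbons and one oxygen. Walking round it: C7 to C3, C3 to C1, C1 to O4, O4 back to C7.

Atom by atom in the product: C3 has four different neighbours, namely C7, C1, its hydrogen and its methoxy group, and it is drawn as a stereocentre with one configuration. C1 still has its unlabelled oxygen as a carbonyl oxygen, and its other two bonds are single bonds to C3 and O4, which makes an ester inside the ring. O4 has gone from a terminal oxygen to a ring oxygen between C7 and C1. C7 is a ring carbon with an exocyclic double bond to the carbon bearing methoxy and methyl.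

Tally of groups at the reacting atoms: a methoxy group and a hydrogen on C3, nothing on C1 or O4 apart from the bonds already named, and a methoxy group and a methyl group one atom out from C7.

Energies are electronic, at B3LYP-D3(BJ)/def2-SVP in the gas phase, counted from the complex of the two partners; how far a bond has come means the share made of its change in Wiberg bond order between the path's two ends. 10.3 kcal/mol is the barrier, -41.6 kcal/mol the reaction energy. The saddle point in numbers: C3-C7 2.04 Å (bond order 0.35) and C1-O4 2.35 Å (bond order 0.13). 24%: so far, on the mean, the two forming bonds have come at the saddle point; over 251 steps of the class, computed alike, the median is 33%, and the middle eight tenths run from 26% to 44%: this step lies under the lower end of that span. Up to a reaction energy of -30.8 kcal/mol, their median, these steps make up the more downhill half, with saddle points at a median of 28%; the other half at 39%: in this class the bonds have come less far at the saddle points of the more downhill steps; this step is of the more downhill half. Three classes, computed alike and ordered by their median reaction energies, each with that median and, behind it, the median of how far the bonds have come at its saddle points: an allylboration of an aldehyde, 67 steps: -36.4 kcal/mol, 38%; this step's class, 251 steps: -30.8 kcal/mol, 33%; a [1,5]-sigmatropic shift of a silyl group around a cyclopentadiene ring, 152 steps: +1.4 kcal/mol, 51%. Over the steps of this step's class the bond in C3-C7's place is the further along at the saddle point in 97 of every 100, the one in C1-O4's place in 0; in 3 the two are level or no call can be made; in this step C3-C7 is the further along.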